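What can be said of a fragmentation before any number is at hand? The forecaster reasoned that the four reacting atoms would have to close into a cramped cyclic arrangement with poor orbital overlap. It reasoned that the acid oxygen would have to approach the cyano carbon roughly side-on while two sigma bonds are being cut. The forecaster argued that a nitrile carbon should be a poor acceptor for a neutral oxygen when no proton relay is available. The forecaster judged the two fragments to be high in energy against the acid, and it reasoned that this should push the transition state toward the product side and make the climb costlier. It expected small help from the hydroxyl group on the stereogenic carbon and from the carbonyl group, and it thought that this help would not offset the four-centre geometry. From all this the forecaster expected a late transition state. It pictured the bond from the cyano carbon to the stereogenic carbon as substantially stretched there, and it expected the new carbon-oxygen contact to be fairly short already. In the forecaster's view the cyanic acid fragment would be largely assembled before the ketene is released.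

What do the drawn structures themselves fix? The reactant is `N#[C:1][C@H:6](O)[C:5](=O)[OH:4]`, and it goes to `O=[C:5]=[CH:6]O` and `N#[C:1][OH:4]`. O4 is the hydroxyl oxygen of the acid group, C5 the acid carbon, C6 the carbon that bears the hydroxyl group, and C1 the cyano carbon. O4-C1 forms. C6-C1 breaks. C5-O4 breaks. The reacting atoms C1, C6, C5 and O4 form a ring of four atoms at the transition state.

The first thing that has to be known is where O4 stands relative to C1 at the saddle point. The optimised structure has O4-C1 measuring 1.55 Å at the transition state, against O4-C1 measuring 1.28 Å at the product end of the path. On this distance, the blind forecast of 1.85 Å for O4-C1 at the transition state is 0.30 Å longer than the calculated value.

How far has the cyano carbon moved from C6? At the start of the path the calculation finds C6-C1 measuring 1.48 Å at the reactant end of the path, and the saddle point shows C6-C1 measuring 1.55 Å at the transition state. The forecast of 2.05 Å for C6-C1 is 0.50 Å longer than the calculated value.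

The third bond of the ring remains to be asked about. The computed geometries have C5-O4 measuring 1.33 Å at the reactant end of the path and then C5-O4 measuring 2.02 Å at the transition state.

Lengths alone do not say how far each bond has come, and a measure of bonding has to be fixed for that: the bond orders are of Wiberg's kind, in the IAO basis and the charges are IAO charges, at B3LYP-D3(BJ)/def2-SVP. By that measure C5-O4 stands at 73% of its change in bond order at the transition state, and O4-C1 stands at 53% of its change in bond order. For the carbon-carbon bond, C6-C1 stands at 17% of its change in bond order. What of the sequence on the path? Along the path O4-C1 changes before C6-C1, and along the path C6-C1 lags behind C5-O4. The spread among the three bonds is expressed as a synchronicity of 0.68 at the transition state. Which motion carries the molecule over the top? The saddle point has a single imaginary frequency of 504i cm-1; within that mode C5-O4 makes up 52% of the stretching of the three forming and breaking bonds in the imaginary mode, and O4-C1 makes up 42% of the stretching of the three forming and breaking bonds in the imaginary mode. Does the path pause anywhere? In the calculation the path has a single stage.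

Where on the way from acid to fragments does the saddle point then lie? Over the ring, the three forming and breaking bonds have made 48% of their change in bond order on average at the transition state. As to its position, the blind forecast that the transition state would be late does not hold: this is a central transition state.

Does charge move among the ring atoms on the way up? For the oxygen the analysis assigns O4 with a charge of -0.44 e at the reactant end of the path and O4 with a charge of -0.53 e at the transition state. For the cyano carbon it assigns C1 with a charge of 0.11 e at the reactant end of the path and C1 with a charge of 0.17 e at the transition state.

The last question is the height, and an energy needs its convention stated: what follows is electronic energy at ωB97M-V/def2-TZVP on geometries from B3LYP-D3(BJ)/def2-SVP in the gas phase wherever nothing else is named, with each barrier counted from the minimum at the reactant end of the path. The two ends of the path are separated by a reaction energy in electronic energy between the minima at the two ends of the path at ωB97M-V/def2-TZVP//B3LYP-D3(BJ)/def2-SVP in the gas phase that comes to 50.9 kcal/mol. The climb to the saddle point comes out as a barrier in electronic energy above the minimum at the reactant end of the path at ωB97M-V/def2-TZVP//B3LYP-D3(BJ)/def2-SVP in the gas phase that comes to 84.0 kcal/mol. Concerning that height, the blind forecast of 58.0 kcal/mol for the barrier in electronic energy above the minimum at the reactant end of the path at ωB97M-V/def2-TZVP//B3LYP-D3(BJ)/def2-SVP in the gas phase lies 26.0 kcal/mol under the calculated value.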